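`C[B:5](C1CCCC1)[CH2:1][C:4]#[N:6]`

What barrier does the step below show at each level of theory, and how far does each value lie from that of the level at which its structures were optimised?

Boron, B5, carries a methyl group and a cyclopentyl ring and is bonded to the methylene carbon C1. Next to C1 stands the cyano group, with C4 triple-bonded to N6. The reaction as drawn is `C[B:5](C1CCCC1)[CH2:1][C:4]#[N:6]>>C[B:5](C1CCCC1)[N:6]=[C:4]=[CH2:1]`. The step drawn here, read from left to right, is a 1,3 shift of boron from carbon to nitrogen in alpha-boryl nitriles.

Reading the two sides, B5-N6 forms and B5-C1 breaks. C1-C4 rises to a double bond, and C4-N6 drops to a double bond. The methyl group and the cyclopentyl ring stay on B5 throughout.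

The saddle point and the minima on both sides were optimised at B3LYP-D3(BJ)/def2-SVP, and each of the other levels is a single point on those structures. How high is the barrier at the geometry's own level? What does each single point give for it? Where does the product lie against the reactant? How far does each barrier lie from the first value?

For the energies that come next, unless something else is named, an energy here is an electronic energy at B3LYP-D3(BJ)/def2-SVP in the gas phase and a barrier is counted from the reactant at its lowest located minimum. The step has a 28.0 kcal/mol barrier above the reactant at its lowest located minimum, in electronic energy at B3LYP-D3(BJ)/def2-SVP in the gas phase. The first single point brings a 28.4 kcal/mol barrier above the reactant at its lowest located minimum, in electronic energy at B3LYP/def2-SVP//B3LYP-D3(BJ)/def2-SVP in the gas phase. A second single point brings a 25.3 kcal/mol barrier above the reactant at its lowest located minimum, in electronic energy at PBE0-D3(BJ)/def2-SVP//B3LYP-D3(BJ)/def2-SVP in the gas phase. The third brings a 28.6 kcal/mol barrier above the reactant at its lowest located minimum, in electronic energy at ωB97X-D/def2-SVP//B3LYP-D3(BJ)/def2-SVP in the gas phase.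

Now the product against the reactant, in the same order. The step shows a reaction energy that comes to -5.4 kcal/mol between the reactant and the product, each at its lowest located minimum, in electronic energy at B3LYP-D3(BJ)/def2-SVP in the gas phase. The first single point brings a reaction energy that comes to -7.5 kcal/mol between the reactant and the product, each at its lowest located minimum, in electronic energy at B3LYP/def2-SVP//B3LYP-D3(BJ)/def2-SVP in the gas phase. The second brings a reaction energy that comes to -4.4 kcal/mol between the reactant and the product, each at its lowest located minimum, in electronic energy at PBE0-D3(BJ)/def2-SVP//B3LYP-D3(BJ)/def2-SVP in the gas phase. The third brings a reaction energy that comes to -1.3 kcal/mol between the reactant and the product, each at its lowest located minimum, in electronic energy at ωB97X-D/def2-SVP//B3LYP-D3(BJ)/def2-SVP in the gas phase.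

What separates each single point from the geometry's own level? At B3LYP-D3(BJ)/def2-SVP, in electronic energy, the D3(BJ) dispersion term moves the barrier, counted from the reactant at its lowest located minimum, by 0.4 kcal/mol: the two values count as about the same. For the next level in the order, going from B3LYP-D3(BJ)/def2-SVP to PBE0-D3(BJ)/def2-SVP//B3LYP-D3(BJ)/def2-SVP, in electronic energy in the gas phase, lowers the barrier, counted from the reactant at its lowest located minimum, by 2.7 kcal/mol. And for the third, going from B3LYP-D3(BJ)/def2-SVP to ωB97X-D/def2-SVP//B3LYP-D3(BJ)/def2-SVP, in electronic energy in the gas phase, moves the barrier, counted from the reactant at its lowest located minimum, by 0.6 kcal/mol: the two values count as about the same.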